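`C[CH:8]([CH2:6]O)[C:2](O)(O)[CH:5]=O`

The ring of reacting atoms at the saddle point has four members, C2, C5, C6 and C8, and the reaction as drawn is `C[CH:8]([CH2:6]O)[C:2](O)(O)[CH:5]=O>>C[CH:8]=[C:2](O)O.O=[CH:5][CH2:6]O`. In this step, as in every member of its class, a carbon-carbon bond forms, two carbon-carbon bonds break and a carbon-carbon single bond becomes a double bond; the members are steps that start from one molecule, all from two public data sets and recomputed here. The sorting looks at the changing bonds and at which of them share an atom, at nothing beyond in the molecule; the members hold up to 10 non-hydrogen atoms.

What is the reactant? It is `C[CH:8]([CH2:6]O)[C:2](O)(O)[CH:5]=O`, a branched chain of five carbon atoms. Four of them are the reacting atoms, in the sequence C6, C8, C2, C5. The fifth is a methyl carbon on C8.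

What sits on each reacting atom? C2 stands in the middle of the chain, bears two hydroxyl groups and carries no hydrogen. C5 is the carbon of an aldehyde group at one end. C8 bears the methyl group and one hydrogen. C6, at the other end, is a methylene carbon with one hydroxyl group.

Which bonds change? C2-C5 breaks, and C8-C6 breaks. C5 and C6 share no bond in the reactant: C5 is bonded to C2, and C6 is bonded to C8. Between these two atoms, C6-C5 forms. C2-C8 rises to a double bond.

What is new in the products? The step starts from one molecule and ends in two. The alkene `C[CH:8]=[C:2](O)O` has both hydroxyl groups on C2 and the methyl group on C8. The second product, `O=[CH:5][CH2:6]O`, is a two-carbon chain held by the new bond, with the aldehyde group at C5 and the hydroxyl group at C6.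

Both barriers count from the minimum at the reactant end of the path, at B3LYP-D3(BJ)/def2-SVP, with geometries and harmonic frequencies of that level, as an ideal gas at 298.15 K and 1 atm; in this class one molecule passes through the saddle point. From electronic to Gibbs free energy a barrier adds three changes: zero-point energy, thermal enthalpy, and entropy times minus the temperature. A correction of -2.9 kcal/mol leads from this step's barrier of 82.1 kcal/mol in electronic energy to 79.2 kcal/mol in free energy. 406 steps of the class are counted: their median correction is -2.1 kcal/mol, and four of five run from -3.5 kcal/mol to -1.0 kcal/mol; this step's correction lies inside that range. The rule to carry over: electronic barrier less 2.1 kcal/mol gives the barrier in free energy, within 1.4 kcal/mol for at least four in five counted steps. Applied here the rule yields 80.0 kcal/mol, the calculation 79.2 kcal/mol; that leaves 0.8 kcal/mol, which is inside the margin.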